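Only the drawn structures were open to whoever made this forecast. The energies, distances and charges of the calculation stayed hidden from the forecaster. The reaction as drawn is `CC(C)[C:6]1=[CH:1][C:7](=O)[C@@H:3]1Cl>>CC(C)/[C:6]([CH:1]=[C:7]=O)=[CH:3]\Cl`.

Take the left side of that drawing. The starting material is a four-membered ring. C6 carries the isopropyl group and is joined to C1 by the ring double bond. C7 carries the carbonyl oxygen, and C3 carries the chlorine and one hydrogen. C3 is also bonded to both C6 and C7, and that closes the ring.

Now take the right side. C7-C3 breaks, so the ring is gone and the chain runs from the chlorine-bearing carbon through C6 and C1 to C7. C7-C1 rises to a double bond, C6-C3 rises to a double bond, and C1-C6 drops to a single bond. The oxygen stays on C7, the chlorine stays on C3 and the isopropyl group stays on C6. Nothing enters and nothing leaves.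

As drawn, from left to right, this step is an electrocyclic ring opening of a cyclobutenone to a vinylketene.

From the structures alone, the hard part would be stretching the sigma bond between two carbons, with the new pi system only partly built at the top. The forecaster reasoned that opening the small ring and forming the ketene should drive the change. It also reasoned that the chlorine on C3 should weaken the breaking bond somewhat and that its lone pairs should lower the barrier on outward rotation. The carbonyl beside the breaking bond should make that bond easier to cleave than in a ring without the carbonyl. The isopropyl group on C6 was thought to be too remote to give electronic help. Overall the forecaster expected a barrier a little below that of the parent ring without substituents. The forecaster pictured the breaking bond stretched past a normal single bond and short of full separation. It concluded that the transition state should be central.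

That is the reasoning from the drawing. The calculation comes next, and the route comes before the heights. The path has a single stage. What follows is electronic energy at ωB97M-V/def2-TZVP on geometries from B3LYP-D3(BJ)/def2-SVP in the gas phase wherever nothing else is named, with each barrier counted from the minimum at the reactant end of the path.

How high is the climb to the top of that path? On the geometries optimised at B3LYP-D3(BJ)/def2-SVP, the saddle point's and those of the minima on both sides, the barrier in electronic energy above the minimum at the reactant end of the path in the gas phase comes to 22.3 kcal/mol at B3LYP-D3(BJ)/def2-SVP, 23.5 kcal/mol at B3LYP/6-31G(d), 21.1 kcal/mol at B3LYP-D3(BJ)/def2-TZVP, 25.1 kcal/mol at M06-2X/6-311+G(d,p) and 25.3 kcal/mol at ωB97M-V/def2-TZVP. The blind forecast of 28.0 kcal/mol for the barrier in electronic energy above the minimum at the reactant end of the path at ωB97M-V/def2-TZVP//B3LYP-D3(BJ)/def2-SVP in the gas phase was 2.7 kcal/mol too high.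

The overall step comes with a reaction energy of 1.5 kcal/mol in electronic energy between the minima at the two ends of the path at ωB97M-V/def2-TZVP//B3LYP-D3(BJ)/def2-SVP in the gas phase. The surrounding medium is the next question. Going from the gas phase to the SMD (solvation model based on density) continuum model of acetonitrile at B3LYP-D3(BJ)/def2-SVP, in electronic energy, raises the barrier, counted from the reactant at its lowest located minimum, by 2.3 kcal/mol. Going from the gas phase to the SMD (solvation model based on density) continuum model of toluene at B3LYP-D3(BJ)/def2-SVP, in electronic energy, raises the barrier, counted from the reactant at its lowest located minimum, by 1.6 kcal/mol.

Back to the bond that has to go, and to what the atoms are doing at the top. The starting ring shows a C7-C3 distance of 1.57 Å at the reactant end of the path, and the stretched structure shows a C7-C3 distance of 2.10 Å at the transition state. The forecast of 2.15 Å for C7-C3 was 0.05 Å too long, which counts as a hit.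

Distances tell only part of what a chemist wants here, and the electrons are the other part. The bond orders are of Wiberg's kind, in the IAO basis and the charges are IAO charges, at B3LYP-D3(BJ)/def2-SVP. At the two ends of the breaking bond, the carbonyl carbon carries 0.37 e on C7 at the reactant end of the path and 0.39 e on C7 at the transition state. The chlorine-bearing carbon carries -0.15 e on C3 at the reactant end of the path and -0.25 e on C3 at the transition state.

All four changing bonds can now be read at the top of the path. The structure there has a bond order of 0.41 for C7-C3, with a bond order of 1.34 for C7-C1 and a bond order of 1.31 for C6-C3 beside it. Alongside these stands a bond order of 1.38 for C1-C6. C7-C3 has covered 57% of the way to its product bond order. As for the shape of the transition state, the blind forecast that the transition state would be central holds: this is a central transition state.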